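The left side of the drawing is a six-membered ring with a para-acetylphenyl group on one carbon, and the right side is two separate molecules: `CC(=O)c1ccc([C@H:3]2[CH:5]=[CH:7][CH2:9][S@:6](=O)[O:8]2)cc1>>CC(=O)c1ccc(/[CH:3]=[CH:5]/[CH:7]=[CH2:9])cc1.O=[S:6]=[O:8]`. The step drawn here, read from left to right, is a retro-hetero-Diels-Alder loss of sulfur dioxide from a sultine to a diene.

The sultine ring runs from C3 through C5, C7, C9, S6 and O8 and closes back on C3. C3 carries one hydrogen and the aryl group, a benzene ring with an acetyl group para to C3, and its two ring neighbours are O8 and C5. C5 and C7 carry one hydrogen each, and the ring's one carbon-carbon double bond joins them. C9 is a methylene carbon between C7 and S6. S6 is bonded to C9 and O8 in the ring and also bears a second oxygen through a double bond. Both C3 and S6 are drawn as stereocentres.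

On the product side, the larger molecule is an open-chain diene with the aryl group at C3 and a methylene end at C9. The other molecule is sulfur dioxide, made up of S6, O8 and the second oxygen. Two bonds break: C9-S6 and C3-O8. No pair of atoms that was unlinked in the reactant is linked in the products. C3-C5 rises to a double bond, and C9-C7 rises to a double bond. C7-C5 drops to a single bond. O8-S6 rises to a double bond. The new C3-C5 double bond is drawn trans, with the aryl group on C3 across from the vinyl end on C5.

Each reaction energy is taken between the separate, relaxed molecules of the two sides; the comparison is of electronic energies in the gas phase; the geometries come from B3LYP-D3(BJ)/def2-SVP and stay the same at both levels. The reaction energy of this step is 6.9 kcal/mol at M06-2X/def2-TZVP, 5.9 kcal/mol at ωB97M-V/def2-TZVP, a shift of -1.0 kcal/mol. For this class (326 counted steps), the same change of level shifts the reaction energy by -2.0 kcal/mol in the median, by -2.5 kcal/mol to -1.1 kcal/mol in eight of ten; among those counted, this step lies over that span. On a further step of the class, the class's rule gives that step's reaction energy at ωB97M-V/def2-TZVP as the one at M06-2X/def2-TZVP less 2.0 kcal/mol; 0.9 kcal/mol is the margin (how far that span reaches from its median); it is the shift's spread that the margin measures: how near either level comes to the true value is another matter. Worked on this step, 6.9 kcal/mol less 2.0 kcal/mol makes 4.9 kcal/mol; the calculation at ωB97M-V/def2-TZVP has 5.9 kcal/mol, 1.0 kcal/mol away, outside the margin.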